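Start with what sits where in `C/[CH:8]=[CH:9]\[CH:1]=[CH2:6].CCC[CH:7]=[O:3]>>CCC[C@H:7]1[CH2:6][CH:1]=[CH:9][C@H:8](C)[O:3]1`. C8 carries a methyl group, C6 is a bare methylene end, and C7 carries a propyl group and a double bond to O3. C6-C7 forms and C8-O3 forms, and the product holds a ring of six atoms. C6-C1 drops to a single bond, C9-C8 drops to a single bond, C7-O3 drops to a single bond, and C1-C9 rises to a double bond.

The step drawn here, read from left to right, is a hetero-Diels-Alder reaction of a diene with a heterodienophile.

What would you expect from these structures? The forecaster reasoned that this aldehyde was a poor dienophile with a weakly electron-poor pi system. The forecaster thought the methyl group on C8 would raise the energy of the reacting geometry. And the energy of the whole step? The forecaster reasoned that pi bonds were traded for sigma bonds, one of them a carbon-oxygen bond. The forecaster argued that the strong carbonyl pi bond and the conjugation of the diene would both be given up. The forecaster expected a reaction that ran downhill.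

So how high is the barrier? What follows is electronic energy at ωB97M-V/def2-TZVP on geometries from B3LYP-D3(BJ)/def2-SVP in the gas phase, with each barrier counted from the separated molecules, wherever nothing else is named. At the transition state the reacting atoms form a ring of six atoms, endo with respect to the propyl group. The calculation gives a 29.8 kcal/mol barrier at ωB97M-V/def2-TZVP//B3LYP-D3(BJ)/def2-SVP in the gas phase, in electronic energy, above the separated molecules. The blind forecast of 28.0 kcal/mol for the barrier in electronic energy above the separated molecules at ωB97M-V/def2-TZVP//B3LYP-D3(BJ)/def2-SVP in the gas phase proved 1.8 kcal/mol too low, which counts as a hit.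

Now change the kind of energy. With zero-point energy counted, you get a 32.1 kcal/mol barrier at ωB97M-V/def2-TZVP//B3LYP-D3(BJ)/def2-SVP in the gas phase, in electronic energy with zero-point energy, above the separated molecules. Enthalpy brings a 31.0 kcal/mol barrier at ωB97M-V/def2-TZVP//B3LYP-D3(BJ)/def2-SVP in the gas phase, in enthalpy, above the separated molecules. Harmonic free energy comes to a 45.5 kcal/mol barrier at ωB97M-V/def2-TZVP//B3LYP-D3(BJ)/def2-SVP in the gas phase, in free energy (harmonic, 1 atm), above the separated molecules. Treat the low modes after Grimme and you have a 45.9 kcal/mol barrier at ωB97M-V/def2-TZVP//B3LYP-D3(BJ)/def2-SVP in the gas phase, in free energy (low modes after Grimme, 1 atm), above the separated molecules. A standard state is the reference to which a free energy refers: a fixed pressure for a gas, a fixed molarity for a dissolved species. On the molar standard state you find a 43.7 kcal/mol barrier at ωB97M-V/def2-TZVP//B3LYP-D3(BJ)/def2-SVP in the gas phase, in free energy (harmonic, 1 M), above the separated molecules, and with the Grimme treatment a 44.1 kcal/mol barrier at ωB97M-V/def2-TZVP//B3LYP-D3(BJ)/def2-SVP in the gas phase, in free energy (low modes after Grimme, 1 M), above the separated molecules.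

What about the level of theory? Level after level on the same structures (the saddle point and the minima on both sides, from B3LYP-D3(BJ)/def2-SVP), the barrier in electronic energy above the separated molecules in the gas phase reads 24.4 kcal/mol at B3LYP-D3(BJ)/def2-SVP, 31.7 kcal/mol at B3LYP/6-31G(d), 27.9 kcal/mol at B3LYP-D3(BJ)/def2-TZVP, 25.4 kcal/mol at PBE0-D3(BJ)/def2-TZVP and 29.8 kcal/mol at ωB97M-V/def2-TZVP. Take the geometry's own level as your reference. Going from B3LYP-D3(BJ)/def2-SVP to B3LYP/6-31G(d)//B3LYP-D3(BJ)/def2-SVP, in electronic energy in the gas phase, raises the barrier, counted from the separated molecules, by 7.3 kcal/mol, and going from B3LYP-D3(BJ)/def2-SVP to B3LYP-D3(BJ)/def2-TZVP//B3LYP-D3(BJ)/def2-SVP, in electronic energy in the gas phase, raises the barrier, counted from the separated molecules, by 3.5 kcal/mol. Going from B3LYP-D3(BJ)/def2-SVP to PBE0-D3(BJ)/def2-TZVP//B3LYP-D3(BJ)/def2-SVP, in electronic energy in the gas phase, moves the barrier, counted from the separated molecules, by 1.0 kcal/mol: the two values count as about the same.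

And a continuum medium? The barrier, counted from the separated molecules, rises by 1.1 kcal/mol on the way from the gas phase into a conductor-like polarizable continuum model of toluene, at B3LYP-D3(BJ)/def2-SVP, in electronic energy, and the barrier, counted from the separated molecules, rises by 1.2 kcal/mol on the way from the gas phase into the SMD (solvation model based on density) continuum model of toluene, at B3LYP-D3(BJ)/def2-SVP, in electronic energy. The barrier, counted from the separated molecules, rises by 2.0 kcal/mol on the way from the gas phase into a conductor-like polarizable continuum model of acetonitrile, at B3LYP-D3(BJ)/def2-SVP, in electronic energy, and the barrier, counted from the separated molecules, rises by 1.9 kcal/mol on the way from the gas phase into the SMD (solvation model based on density) continuum model of acetonitrile, at B3LYP-D3(BJ)/def2-SVP, in electronic energy.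

Where does the step lead? The path ends at a -26.1 kcal/mol reaction energy at ωB97M-V/def2-TZVP//B3LYP-D3(BJ)/def2-SVP in the gas phase, in electronic energy, between the minima at the two ends of the path. The geometry's level gives a -23.6 kcal/mol reaction energy at B3LYP-D3(BJ)/def2-SVP in the gas phase, in electronic energy, between the minima at the two ends of the path. The separate molecules show a -28.3 kcal/mol reaction energy at ωB97M-V/def2-TZVP//B3LYP-D3(BJ)/def2-SVP in the gas phase, in electronic energy, between the separate, relaxed molecules of the two sides. The blind forecast of -18.0 kcal/mol for the reaction energy in electronic energy between the separate, relaxed molecules of the two sides at ωB97M-V/def2-TZVP//B3LYP-D3(BJ)/def2-SVP in the gas phase proved 10.3 kcal/mol too high.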